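`CCCC[C:1]#[CH:7].C[BH:2]C`

C1-B2 and C7-H2 have to be made and B2-H2 has to be broken in `CCCC[C:1]#[CH:7].C[BH:2]C>>CCCC[C:1](=[CH2:7])[B:2](C)C`. The step drawn here, read from left to right, is a hydroboration of an alkyne by a free monomeric borane, boron and hydrogen adding to one side over four centres. The alkyne on the left, `[CH:7]#[C:1]CCCC`, is a straight carbon chain with its triple bond at the end: C1 carries the butyl group and C7 carries a hydrogen. The borane is dimethylborane, `C[BH:2]C`, whose boron B2 holds two methyl groups and the hydrogen H2. The product, `[CH2:7]=[C:1](CCCC)[B:2](C)C`, is a single molecule, an alkenyl borane. C1-C7 is a triple bond on the left and a double bond on the right. In the product B2 stands on C1, the carbon with the butyl group, and C7 is a methylene end with the former H2 beside its original hydrogen. B2 has three carbon neighbours and no hydrogen. A reaction energy is the difference between the separate, relaxed molecules of the two sides; both levels are run on one set of geometries, from B3LYP-D3(BJ)/def2-SVP; electronic energies in the gas phase are used throughout. At B3LYP-D3(BJ)/def2-SVP this step's reaction energy is -50.7 kcal/mol; at ωB97M-V/def2-TZVP it is -47.5 kcal/mol: a shift of +3.2 kcal/mol. Within the class, over 104 counted steps, the shift has its median at +3.6 kcal/mol; +2.8 kcal/mol to +4.4 kcal/mol holds eight of ten; this step is among those counted and lies inside that span. With a further step of this class in hand, the class's rule gives its reaction energy at ωB97M-V/def2-TZVP as the one at B3LYP-D3(BJ)/def2-SVP plus 3.6 kcal/mol, usually to within 0.8 kcal/mol, that span's farthest reach from its median; that margin is on the change of level alone. Worked on this step, -50.7 kcal/mol plus 3.6 kcal/mol makes -47.1 kcal/mol; the calculation at ωB97M-V/def2-TZVP has -47.5 kcal/mol; the difference, 0.4 kcal/mol, is inside the margin.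

How often such an estimate holds was counted on some computed cases of the class; for further cases it may hold less often.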